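In `[CH:8]#[N+:6][O-:3].CC[CH:4]=[S:1]>>CC[C@@H:4]1[O:3][N:6]=[CH:8][S:1]1`, the bonds to be made are C8-S1 and O3-C4. The step drawn here, read from left to right, is a 1,3-dipolar cycloaddition of a nitrile oxide to a thiocarbonyl group.

Which bonds are given up? No pair of atoms bonded on the left is parted on the right. C8-N6 drops to a double bond, and S1-C4 drops to a single bond.

What are the two molecules on the left? One is `[CH:8]#[N+:6][O-:3]`, a nitrile oxide in which C8 carries one hydrogen, N6 a formal positive charge and O3 a formal negative charge. The other is `CC[CH:4]=[S:1]`, propanethial, a thioaldehyde whose C4 carries one hydrogen and an ethyl group.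

What stands on the right? The product `CC[C@@H:4]1[O:3][N:6]=[CH:8][S:1]1` is one neutral molecule with a five-membered ring, and the ring runs C4, O3, N6, C8, S1. It has no formal charges. C4 is a stereocentre, drawn as one enantiomer, with its hydrogen, its ethyl group, O3 and S1.

The energies are electronic, in the gas phase; a reaction energy is the difference between the separate, relaxed molecules of the two sides; one set of geometries, optimised at B3LYP-D3(BJ)/def2-SVP, serves both levels. This step's reaction energy reads -43.0 kcal/mol at B3LYP-D3(BJ)/def2-SVP and -49.1 kcal/mol at ωB97M-V/def2-TZVP; the shift is -6.1 kcal/mol. Over 71 counted steps of this class, the shift has its median at -7.5 kcal/mol; -9.4 kcal/mol to -6.5 kcal/mol holds eight of ten; this step is among those counted and lies over that span. For a further step of this class, take 7.5 kcal/mol off the value at B3LYP-D3(BJ)/def2-SVP, and the result estimates that step's reaction energy at ωB97M-V/def2-TZVP, allowing 1.9 kcal/mol, that span's farthest reach from its median; the margin is on the shift between the two levels alone, not on how accurate either level is. This step by the rule: -43.0 kcal/mol less 7.5 kcal/mol comes to -50.5 kcal/mol, against -49.1 kcal/mol at ωB97M-V/def2-TZVP; the two values lie 1.4 kcal/mol apart, inside the margin; a step beyond the span's end nearer the median can still lie inside the margin, which is the span's longer side.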